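`C=[C:3]([NH:2]C)[C@@:6](C)(N)[C:4]#N`

Notes to self on the four-atom ring. At the saddle point the reacting atoms N2, C3, C6 and C4 form a ring of four atoms, and every bond that changes lies in it. The whole step is `C=[C:3]([NH:2]C)[C@@:6](C)(N)[C:4]#N>>C=[C:3]=[C:6](C)N.C[NH:2][C:4]#N`.

Reading the reactant `C=[C:3]([NH:2]C)[C@@:6](C)(N)[C:4]#N`: C3 is the inner carbon of a terminal alkene and carries the methylamino nitrogen N2. C3 is also bonded to C6, the quaternary carbon that holds a methyl group, an amino group and the cyano carbon C4. So N2 and C4 are separated by the two carbons C3 and C6, and bringing them into contact closes the ring named above.

What has to happen: N2-C4 forms, which hands the cyano group over to the methylamino nitrogen. C6-C4 breaks, and N2-C3 breaks. That frees `CNC#N` as one fragment. In what is left, C6-C3 rises to a double bond; C3 keeps its alkene to the terminal methylene, so C3 ends up with two double bonds in `C=C=C(C)N`. One bond forms and two break, one molecule turns into two.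

The saddle point and the minima on both sides were optimised at B3LYP-D3(BJ)/def2-SVP in the gas phase. Every other level is a single point on those structures.

Questions for later use. How high is the barrier for this exchange? What does leaving out the dispersion term do to it? What does going to each of the other two levels do to it? How do the two ends of the path compare in energy?

Convention before any energy: unless something else is named, an energy here is an electronic energy at B3LYP-D3(BJ)/def2-SVP in the gas phase, and a barrier is counted from the minimum at the reactant end of the path.

Shifts come ahead of absolute values. Dispersion to begin with: at B3LYP-D3(BJ)/def2-SVP, in electronic energy, the D3(BJ) dispersion term moves the barrier, counted from the minimum at the reactant end of the path, by 0.5 kcal/mol, which counts as about the same. Next level: set against B3LYP-D3(BJ)/def2-SVP, M06-2X/def2-TZVP//B3LYP-D3(BJ)/def2-SVP raises the barrier, counted from the minimum at the reactant end of the path, by 7.6 kcal/mol, both in electronic energy in the gas phase. The remaining level: set against B3LYP-D3(BJ)/def2-SVP, ωB97M-V/def2-TZVP//B3LYP-D3(BJ)/def2-SVP raises the barrier, counted from the minimum at the reactant end of the path, by 6.4 kcal/mol, both in electronic energy in the gas phase.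

Now the barriers themselves, same order of levels. For the geometry's own level I get a barrier in electronic energy above the minimum at the reactant end of the path at B3LYP-D3(BJ)/def2-SVP in the gas phase that comes to 85.6 kcal/mol. With the dispersion term left out, the calculation gives a barrier in electronic energy above the minimum at the reactant end of the path at B3LYP/def2-SVP//B3LYP-D3(BJ)/def2-SVP in the gas phase that comes to 85.1 kcal/mol. The third entry is a barrier in electronic energy above the minimum at the reactant end of the path at M06-2X/def2-TZVP//B3LYP-D3(BJ)/def2-SVP in the gas phase that comes to 93.2 kcal/mol. The fourth entry is a barrier in electronic energy above the minimum at the reactant end of the path at ωB97M-V/def2-TZVP//B3LYP-D3(BJ)/def2-SVP in the gas phase that comes to 92.0 kcal/mol.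

Reaction energies, kept apart from the barriers, again same order. The optimisation level has a reaction energy of 25.1 kcal/mol in electronic energy between the minima at the two ends of the path at B3LYP-D3(BJ)/def2-SVP in the gas phase. Dispersion term removed, the computed value is a reaction energy of 21.4 kcal/mol in electronic energy between the minima at the two ends of the path at B3LYP/def2-SVP//B3LYP-D3(BJ)/def2-SVP in the gas phase. Then comes a reaction energy of 27.3 kcal/mol in electronic energy between the minima at the two ends of the path at M06-2X/def2-TZVP//B3LYP-D3(BJ)/def2-SVP in the gas phase. To close the set, there is a reaction energy of 28.3 kcal/mol in electronic energy between the minima at the two ends of the path at ωB97M-V/def2-TZVP//B3LYP-D3(BJ)/def2-SVP in the gas phase.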